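In `[CH2:8]=[CH2:7].N#[C:9][NH:5][C:2](N)=[O:3]>>[H]/[N:5]=[C:2](/N)[O:3][CH2:7][CH2:8][C:9]#N`, C7 and C8 carry only hydrogen as substituents, whereas the second molecule offers a chain of reacting atoms: the cyano carbon C9 sits on N5, N5 bears a hydrogen and is joined to C2, and C2 holds an amino group and the carbonyl oxygen O3. Reading across the arrow, C8-C9 forms and C7-O3 forms, and N5-C9 breaks. C2-N5 rises to a double bond, C2-O3 drops to a single bond, and C7-C8 drops to a single bond. The cyano group thus ends up on C8, O3 ends up on C7, and the amino group stays on C2. At the saddle point the reacting atoms form a ring of six atoms, running through O3, C2, N5, C9, C8 and C7. That saddle point and the minima on both sides were optimised at B3LYP-D3(BJ)/def2-SVP, and each further level is a single point on those geometries. How high is the barrier of this step, and how far does its number differ from one level to the next?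

What follows is electronic energy at B3LYP-D3(BJ)/def2-SVP in the gas phase wherever nothing else is named, with each barrier counted from the separated molecules. The optimised geometries themselves yield a barrier in electronic energy above the separated molecules at B3LYP-D3(BJ)/def2-SVP in the gas phase that comes to 59.8 kcal/mol. The first single point on those geometries gives a barrier in electronic energy above the separated molecules at M06-2X/def2-TZVP//B3LYP-D3(BJ)/def2-SVP in the gas phase that comes to 66.3 kcal/mol. The second single point arrives at a barrier in electronic energy above the separated molecules at ωB97M-V/def2-TZVP//B3LYP-D3(BJ)/def2-SVP in the gas phase that comes to 65.7 kcal/mol.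

How large is the gap between each single point and the geometry's own level? For the first single point, going from B3LYP-D3(BJ)/def2-SVP to M06-2X/def2-TZVP//B3LYP-D3(BJ)/def2-SVP, in electronic energy in the gas phase, raises the barrier, counted from the separated molecules, by 6.5 kcal/mol. For the second, going from B3LYP-D3(BJ)/def2-SVP to ωB97M-V/def2-TZVP//B3LYP-D3(BJ)/def2-SVP, in electronic energy in the gas phase, raises the barrier, counted from the separated molecules, by 5.9 kcal/mol.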